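Which bonds have to be made and broken in `CC(C)(C)O[C@:8](Oc1ccccc1)([N@H+:10]1[C@@H](c2ccco2)CC(=O)[C@H](Cc2ccccc2)[C@@H]1c1ccco1)[O-:6].[nH:3]1cccc[c:11]1=[O:7]>>c1c(cccc1)O[C@:8]([N:10]1[C@H]([C@H](C(=O)C[C@@H]1c1ccco1)Cc1ccccc1)c1ccco1)(OC(C)(C)C)[OH:6].c1ccc[n:3][c:11]1[OH:7]`? O6-H3 and H10-O7 form; N10-H10 and N3-H3 break. The drawing shows a proton relay through 2-pyridone which converts a zwitterionic tetrahedral adduct into the neutral form.

What exactly is on each reacting atom? In the substrate, C8 carries four groups: a tert-butoxy group, a phenoxy group, O6 with a formal negative charge, and the ring nitrogen N10 with a formal positive charge and H10. The ring of N10 also holds a ketone, a furan ring on each carbon next to the nitrogen, and a benzyl group. In the pyridone, H3 sits on N3, and N3 is bonded to C11, which bears O7. In the products, the former H3 sits on O6 and the former H10 on O7, and neither O6 nor N10 carries a formal charge. The pyridone thus gives up one hydrogen and takes up another.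

The drawing gives no distances, and those have to be known. What do the two bonds that must break measure in the reactant? The optimised structures have N10-H10 of length 1.05 Å in the path's first minimum and an N3-H3 distance of 1.05 Å at the path's reactant end.

Now the saddle point, where all four bonds to hydrogen are in play. Of the two new bonds, which is the longer there? H10-O7 at the transition state, 1.28 Å, is longer than O6-H3, 1.19 Å. And of the two that break? N10-H10 in the transition state, 1.22 Å, is shorter than N3-H3, 1.30 Å. What do the new bonds measure once they are made? The computed values are an O6-H3 distance of 1.00 Å at the path's end and an H10-O7 distance of 1.00 Å at the product end.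

Distances between different pairs of atoms are a poor measure on their own, so bond orders have to be asked for too. Here the Wiberg bond orders were computed with GFN2-xTB. What are the values for the new bonds? The saddle point has a bond order of 0.46 for O6-H3 at the saddle and a bond order of 0.37 for H10-O7. For the bonds that break, the calculation yields a bond order of 0.51 for N10-H10 and a bond order of 0.41 for N3-H3. Two heavy-atom bonds beside the hydrogens also need checking, C8-O6 and O7-C11. Their values are a bond order of 1.13 for C8-O6 and a bond order of 1.33 for O7-C11.

Only the energies remain open. The energies and structures were taken from a neural network potential, OrbMol v2. Barriers count from the path's first minimum, as gas-phase electronic energy, except where stated; at the reactant end the molecules lie together as a single complex. How high is the step? The computation finds a barrier of 6.0 kcal/mol. And where does it end? The computed result is a -1.2 kcal/mol reaction energy, between the minima at either end, the products staying together as one complex. The barrier rests on a single starting conformer. The potential was built to copy ωB97M-V/def2-TZVPD. A shift fitted to DFT on related steps lowered the energy of the saddle point by three tenths of a kcal/mol.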